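When one group on the aldehyde is exchanged, which quantity changes along with the barrier of its addition across a chlorinated furan?

The answer starts from the reaction as drawn for the difluoromethyl member, `Cl[c:3]1o[cH:9][cH:6][cH:8]1.FC(F)C[CH:7]=[O:5]>>FC(F)C[C@@H:7]1[C@:3]2(Cl)O[C@@H:9]([CH:6]=[CH:8]2)[O:5]1`. All four members use the same furan, `Cl[c:3]1[cH:8][cH:6][cH:9]o1`. Its ring oxygen is bonded to C3, which carries the chlorine, and to C9; the ring is completed by C8 on C3 and by C6 on C9. The partner's carbonyl group is C7 and O5. In every member C3-C7 forms and C9-O5 forms. As drawn, C7-O5 drops to a single bond, C3-C8 and C6-C9 drop to single bonds, and C8-C6 rises to a double bond. The reacting atoms form a ring of six atoms at the transition state of each member.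

What differs? The four aldehydes are `[O:5]=[CH:7]CC(F)F`, `COC(=O)OC[CH:7]=[O:5]`, `[O:5]=[CH:7]Cc1ccco1` and `[O:5]=[CH:7]CF`. Each has a methylene carbon bonded to C7, and that methylene bears the varied group: difluoromethyl, methoxycarbonyloxy, 2-furyl or fluoro. Between the group and C7 stands that one methylene carbon, outside the ring of reacting atoms. Sorted by the atom bonded to the methylene, the difluoromethyl and 2-furyl groups attach through carbon, the methoxycarbonyloxy group through oxygen, and the fluoro group is itself the attached atom.

How high is the barrier in each case? Here the level is ωB97M-V/def2-TZVP//B3LYP-D3(BJ)/def2-SVP in the gas phase, energies are told in electronic energy and a barrier is measured from the separated molecules, save where something else is named. Each member's transition state is the exo one; the endo paths are not compared here. Set side by side, the barrier in electronic energy above the separated molecules at ωB97M-V/def2-TZVP//B3LYP-D3(BJ)/def2-SVP in the gas phase for the methoxycarbonyloxy member, 24.1 kcal/mol, is higher than that for the difluoromethyl member, 22.7 kcal/mol. For the remaining two aldehydes, the barrier in electronic energy above the separated molecules at ωB97M-V/def2-TZVP//B3LYP-D3(BJ)/def2-SVP in the gas phase for the 2-furyl member, 24.1 kcal/mol, and that for the fluoro member, 23.3 kcal/mol, are about the same. Across the series the calculation spans a range of 1.4 kcal/mol between the lowest and the highest value of the barrier in electronic energy above the separated molecules at ωB97M-V/def2-TZVP//B3LYP-D3(BJ)/def2-SVP in the gas phase in the series.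

Does the reaction energy change from member to member along with the barrier? The step as computed gives a reaction energy for the difluoromethyl member of -3.5 kcal/mol in electronic energy between the separate, relaxed molecules of the two sides at ωB97M-V/def2-TZVP//B3LYP-D3(BJ)/def2-SVP in the gas phase. Next comes a reaction energy for the methoxycarbonyloxy member of -1.8 kcal/mol in electronic energy between the separate, relaxed molecules of the two sides at ωB97M-V/def2-TZVP//B3LYP-D3(BJ)/def2-SVP in the gas phase. Beside these stands a reaction energy for the 2-furyl member of -1.9 kcal/mol in electronic energy between the separate, relaxed molecules of the two sides at ωB97M-V/def2-TZVP//B3LYP-D3(BJ)/def2-SVP in the gas phase. Then there is a reaction energy for the fluoro member of -2.7 kcal/mol in electronic energy between the separate, relaxed molecules of the two sides at ωB97M-V/def2-TZVP//B3LYP-D3(BJ)/def2-SVP in the gas phase.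

How far has the path come at the saddle point? By bond order is meant the Wiberg bond order in the IAO basis, by charge the IAO charge, at B3LYP-D3(BJ)/def2-SVP. In position along the path, the transition state is central in all four members. As for the new bonds, the two forming bonds have made 49% of their change in bond order on average at the transition state of the difluoromethyl member, and the two forming bonds have made 49% of their change in bond order on average at the transition state of the fluoro member. In the remaining pair, the two forming bonds have made 50% of their change in bond order on average at the transition state of the methoxycarbonyloxy member, and the two forming bonds have made 50% of their change in bond order on average at the transition state of the 2-furyl member.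

How evenly do the two new bonds change? The optimised structures have a synchronicity of 0.81 at the transition state of the difluoromethyl member and a synchronicity of 0.82 at the transition state of the fluoro member. The other two have a synchronicity of 0.83 at the transition state of the methoxycarbonyloxy member and a synchronicity of 0.83 at the transition state of the 2-furyl member.

What of the distance between the furan carbon and the carbonyl carbon? The geometries place C3-C7 at 1.93 Å at the transition state of the difluoromethyl member and C3-C7 at 1.94 Å at the transition state of the methoxycarbonyloxy member. The remaining two place C3-C7 at 1.93 Å at the transition state of the 2-furyl member and C3-C7 at 1.93 Å at the transition state of the fluoro member.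

Last, what charge does the carbonyl carbon, the atom nearest the varied group among the reacting atoms, carry? The calculation assigns a charge of 0.13 e on C7 at the transition state of the difluoromethyl member and a charge of 0.13 e on C7 at the transition state of the methoxycarbonyloxy member. For the other two aldehydes it assigns a charge of 0.14 e on C7 at the transition state of the 2-furyl member and a charge of 0.12 e on C7 at the transition state of the fluoro member.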